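We start with what the board shows: `C[C:3]#[N+:4][S-:8].C/[CH:1]=[N:5]/c1ccccc1>>C[C:3]1=[N:4][S:8][C@@H:1](C)[N:5]1c1ccccc1`. On the left, C3 carries a methyl group and is joined to N4, and N4 is joined to S8; as drawn, N4 bears a formal positive charge and S8 a formal negative charge. In the second molecule, C1 carries a methyl group and a hydrogen, and N5 carries a phenyl ring. Partner A is `C[C:3]#[N+:4][S-:8]`, which bears C3, N4 and S8, and partner B is `C/[CH:1]=[N:5]/c1ccccc1`, which bears C1 and N5. As drawn, from left to right, this step is a 1,3-dipolar cycloaddition of a nitrile sulfide to an imine.

On the right we count a five-membered ring of C3, N4, S8, C1 and N5, with the formal charges gone and C1 drawn as a stereocentre. Two bonds form: C3-N5 and S8-C1. N5-C1 drops to a single bond. C3-N4 is drawn triple on the left and double on the right.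

That leaves us with questions. How long are the new bonds at the saddle point? Here the optimised structure has lengths of 2.02 Å for C3-N5 and 2.73 Å for S8-C1 at the transition state. For comparison, we write next to them C3-N5 measuring 1.39 Å at the product end of the path and S8-C1 measuring 1.87 Å.

Now we need a measure of how far each bond has come, and a word on terms: by bond order is meant the Wiberg bond order in the IAO basis, by charge the IAO charge, at B3LYP-D3(BJ)/def2-SVP. On the board, the saddle point gets a C3-N5 bond order of 0.34 at the transition state and an S8-C1 bond order of 0.25. In terms of progress, C3-N5 has made 30% of its change in bond order, and S8-C1 has made 26% of its change in bond order. Is one of the two new bonds further along than the other? In the calculation, C3-N5 and S8-C1 are about equally far along at the transition state, with a synchronicity of 0.93 at the transition state. The two bonds drawn as multiple bonds deserve a look as well, and for them we find a C3-N4 bond order of 2.20 at the transition state and an N5-C1 bond order of 1.61. Where does this saddle point lie between the two ends? The saddle point is early, and the path has a single stage.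

Which partner gives electrons? We look at the frontier orbitals, where the gap from the HOMO of partner A to the LUMO of partner B at B3LYP-D3(BJ)/def2-SVP, 4.8 eV, is smaller than the gap from the HOMO of partner B to the LUMO of partner A at B3LYP-D3(BJ)/def2-SVP, 6.0 eV. Then we look at the charges, where partner B has given up 0.03 e of charge at the transition state.

Before we turn to energies, we fix the convention: energies are given in free energy (harmonic, 1 M) at ωB97M-V/def2-TZVP//B3LYP-D3(BJ)/def2-SVP in the gas phase, unless something else is named, and a barrier is counted from the separated molecules. What does it cost to bend each partner into shape? In the calculation, the electronic distortion energy of partner A at B3LYP-D3(BJ)/def2-SVP in the gas phase, 17.5 kcal/mol, is larger than that of partner B, 3.4 kcal/mol. On the other side of the ledger stands an electronic interaction energy of -23.2 kcal/mol between the two distorted partners at the transition state at B3LYP-D3(BJ)/def2-SVP in the gas phase.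

How high is the climb from the separated molecules? The calculation gives a barrier of 13.4 kcal/mol in free energy (harmonic, 1 M) above the separated molecules at ωB97M-V/def2-TZVP//B3LYP-D3(BJ)/def2-SVP in the gas phase. And where does the step end? We close the board with a reaction energy of -31.2 kcal/mol in free energy (harmonic, 1 M) between the separate, relaxed molecules of the two sides at ωB97M-V/def2-TZVP//B3LYP-D3(BJ)/def2-SVP in the gas phase.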